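How do I read this step from its structures, and how far does its barrier depend on the calculation behind it?

Start with the drawing, `C/[N:1]=[C:5](\c1ccco1)[O:9][c:3]1ccccc1>>C[N:1]([C:5](c1ccco1)=[O:9])[c:3]1ccccc1`, and look at what sits on the reacting atoms. N1 carries a methyl group and is joined by a double bond to C5. C5 carries two further groups: a furan ring, bonded through the ring carbon next to the furan oxygen, and O9. O9 is a single-bonded oxygen that links C5 to C3, and C3 is one carbon of a phenyl ring with no other substituent. The furan ring has no other substituent either. The reactant is an aryl imidate, with N1, C5, O9 and C3 joined in one chain.

The step drawn here, read from left to right, is a Chapman rearrangement.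

Now the bonds, by their labels. C3-O9 breaks, and the phenyl ring parts from O9. C3-N1 forms, and this joins the same phenyl carbon to nitrogen. O9-C5 rises to a double bond. C5-N1 drops to a single bond. The product is a tertiary amide, with a carbonyl group at C5 and a phenyl ring on N1 beside the methyl group. One molecule goes in and one comes out, and reactant and product are isomers. The methyl group and the furan ring stay on the atoms that carried them in the reactant, and no bond to hydrogen changes.

Barriers from the reactant at its lowest located minimum, in electronic energy, in the gas phase, on geometries optimised at B3LYP-D3(BJ)/def2-SVP. From M06-2X/def2-TZVP to ωB97M-V/def2-TZVP this step's barrier goes from 43.7 kcal/mol to 40.5 kcal/mol: by -3.2 kcal/mol. Its class, 117 steps computed alike, has a median of -3.1 kcal/mol for that change, with eight of ten from -3.9 kcal/mol to -2.7 kcal/mol: this step lies inside that span. For a next step of this class computed alike: add the class's median to the barrier at M06-2X/def2-TZVP and allow for 0.8 kcal/mol: in eight of ten or more of these steps the sum lay that near the barrier at ωB97M-V/def2-TZVP. On this step itself 43.7 kcal/mol with the median added gives 40.6 kcal/mol, 0.1 kcal/mol from the 40.5 kcal/mol at ωB97M-V/def2-TZVP: within that allowance; without the median added the miss is 3.2 kcal/mol; this step is one of the 117 steps counted.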